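`CCOC(=O)C(C)(C)[C:6]#[CH:8].C[S:5][OH:2]>>CCOC(=O)C(C)(C)/[CH:6]=[CH:8]/[S@:5](C)=[O:2]`

`CC(C)(c1cccc(Cl)c1)[C:6]#[CH:8].C[S:5][OH:2]>>CC(C)(c1cccc(Cl)c1)/[CH:6]=[CH:8]/[S@:5](C)=[O:2]`

The two reactions drawn here belong to one class: read from left to right, each is a syn addition of a sulfenic acid to an alkyne over five centres, giving the vinyl sulfoxide.

What stays the same in both reactions is the sulfenic acid and the reacting end of the alkyne. The sulfenic acid `C[S:5][OH:2]` carries a methyl group on S5, and S5 is bonded to O2, which bears H2. Each alkyne is terminal: C8 bears a hydrogen atom, and C6 is bonded to a quaternary carbon that carries two methyl groups. In both reactions C6-H2 and C8-S5 form, and O2-H2 breaks. The five centres of the class are thus S5, O2, H2, C6 and C8. The C6-C8 triple bond of the alkyne is drawn as a double bond in the product, and the sulfur-oxygen bond, single in the acid, is drawn as double.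

The one group that is changed is the remaining substituent on the quaternary carbon. In the ethoxycarbonyl member it is an ethyl ester group, joined through its carbonyl carbon. In the 3-chlorophenyl member it is a benzene ring, joined through a ring carbon, with a chlorine atom meta to that point of attachment. The group is bonded to the quaternary carbon, and the quaternary carbon is bonded to C6; neither of the two gains or loses a bond. Each product is a vinyl sulfoxide, in which the quaternary carbon and S5 are drawn trans across the C6-C8 double bond and S5 has one defined configuration.

A gap is called only where it is larger than 1.0 kcal/mol; each structure is the one optimised at B3LYP-D3(BJ)/def2-SVP, whatever the level of its energy; the numbers compared are electronic energies in the gas phase; the two barriers have one kind of zero: the separated molecules. The ethoxycarbonyl member's barrier stands at 7.3 kcal/mol and the 3-chlorophenyl member's at 8.5 kcal/mol at B3LYP-D3(BJ)/def2-SVP, a gap of 1.2 kcal/mol with the ethoxycarbonyl member as the lower. At B3LYP-D3(BJ)/def2-TZVP the barrier is 10.1 kcal/mol for the ethoxycarbonyl member and 10.6 kcal/mol for the 3-chlorophenyl member: 0.5 kcal/mol apart, and so too close to call. The change from B3LYP-D3(BJ)/def2-SVP to B3LYP-D3(BJ)/def2-TZVP moves the ethoxycarbonyl member's barrier by +2.8 kcal/mol and the 3-chlorophenyl member's by +2.1 kcal/mol: the gap (the 3-chlorophenyl member's barrier less the ethoxycarbonyl member's) goes from +1.2 kcal/mol to +0.5 kcal/mol and so moves by 0.7 kcal/mol. Among 212 counted pairs that 169 reactions of the class form, a single barrier moves by a median of 1.8 kcal/mol, the gap of a pair by a median of 0.3 kcal/mol, signs left aside; eight of ten gaps keep within 0.6 kcal/mol; counted over the 99 pairs whose gap is called at B3LYP-D3(BJ)/def2-SVP: the same order at B3LYP-D3(BJ)/def2-TZVP in 86, the other order in none, too close to call in 13; the count holds this pair too. Should a further pair of this class come up, the estimate of the gap at B3LYP-D3(BJ)/def2-TZVP is the gap at B3LYP-D3(BJ)/def2-SVP, to within 0.6 kcal/mol in eight cases of ten; a barrier by itself moves by 1.8 kcal/mol in the median, at least twice as far as a gap (0.3 kcal/mol); what is counted is how the change of level carries through a pair, not the error of either level. This pair's own move of the gap, 0.7 kcal/mol, lies beyond the 0.6 kcal/mol of eight in ten; the pair's order, called at B3LYP-D3(BJ)/def2-SVP, comes too close to call at B3LYP-D3(BJ)/def2-TZVP.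

How often such an estimate holds was counted on some computed cases of the class; for further cases it may hold less often.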